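How high is the barrier of this step at palladium? The step is drawn here: `[Pd:2]([Br:5])(<-[C:4]1N(c2c(C(C)C)cccc2C(C)C)C=CN1c1c(C(C)C)cccc1C(C)C)[C@@H:1](C(=O)OC)[CH2:6]c1nccc(-c2n[nH]c(n2)-c2ccncc2)c1>>[PdH:2]<-1(<-[C:4]2N(c3c(cccc3C(C)C)C(C)C)C=CN2c2c(cccc2C(C)C)C(C)C)([Br:5])<-[CH:6](=[CH:1]1C(=O)OC)c1nccc(-c2nc([nH]n2)-c2ccncc2)c1`. C1 carries a methyl ester, and C6 carries a pyridyl ring bearing a triazole, which in turn holds a further pyridyl ring. The step is a beta-hydride elimination at palladium. In the drawing Pd2-H6 forms while C6-H6 breaks; C6 joins Pd2 as part of the bound alkene. The source of both geometries and energies is OrbMol v2, which is a neural network potential. At the start Pd2 bears a bis(diisopropylphenyl) imidazolylidene carbene and bromide. The drawing omits it, but at the start H6 and C6 are already held by Pd2, an agostic contact.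

The forecaster saw the drawing, the type of step and a note on the start, and no number. The forecaster judged the start primed, with H6 already on the metal, so that H6 had only to slide from C6 to Pd2 without ligand loss or major reorganisation, and a small barrier seemed likely. C1 opposite the carbene carbon C4 put two strong donors across from each other, which the forecaster took to strain the start and weaken the bond from the metal to C1, while bromide opposite the incoming H6 seemed favourable, a weak donor facing a strong hydride. Against this, the ester on C1 was thought to strengthen the metal-alkyl bond somewhat and to weaken the starting contact slightly. The developing alkene, conjugated with the ester and the pyridyl ring and electron-poor at one end, seemed ready to accept back-donation and to stabilise the product and the late path, and the aryl groups on the carbene were judged only a modest hindrance, as they flank the plane and the alkene can twist. Trading a carbon-hydrogen and a metal-carbon bond for a metal-hydride bond and a pi bond suggested a step nearly thermoneutral and slightly uphill. The saddle point was pictured as fairly late in geometry, with the new bond to H6 nearly formed and the old one well stretched.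

OrbMol v2 was fitted to ωB97M-V/def2-TZVPD; a small network taught at this level on similar steps corrected its electronic energies. Electronic energies hold no zero-point energy, and a hydrogen moves in this step. Barriers count from the starting form, as gas-phase electronic energy, unless noted. The calculation finds a barrier of 1.8 kcal/mol in electronic energy. The barrier belongs to one starting conformer. The forecast of 5.0 kcal/mol for the barrier in electronic energy lay 3.2 kcal/mol too high. The step ends 3.1 kcal/mol below its start in electronic energy, and the guess for the end minus the start in electronic energy, 2.0 kcal/mol, lay 5.1 kcal/mol too high. Beside these stands a free energy barrier of 1.7 kcal/mol at 298 K and one atmosphere (Grimme's treatment of low modes). In free energy at 298 K, the end minus the start is -2.5 kcal/mol. The thermal terms stem from the uncorrected potential. One barrier of the step, forward or back, is near the error of the method.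

The geometry follows. C6-H6 moves from 1.23 Å in the reactant form to 1.65 Å at the saddle, and for C6-H6 at the transition state the forecast was 1.50 Å, 0.15 Å too short. Pd2-H6 moves from 1.55 Å in the transition state to 1.53 Å in the product form, and the forecast of 1.60 Å for Pd2-H6 in the transition structure ended up 0.05 Å too long. In the reactant form Pd2-C6 is 2.26 Å, at the saddle point 2.22 Å, and Pd2-C1 moves from 2.04 Å through 2.14 Å in the transition state to 2.25 Å. In the reactant form C1-C6 is 1.49 Å, at the saddle point 1.42 Å, in the product form 1.37 Å. Pd2-Br5 passes from 2.44 Å in the reactant form to 2.49 Å in the transition structure and to 2.55 Å in the product form, and Pd2-C4 is 2.07 Å in the reactant form, 2.03 Å at the saddle point and 2.00 Å in the product form. The angle C4-Pd2-H6 is 88° at the saddle and 81° in the product form. At the end the two groups on the bound alkene stand on one side of the double bond. At the start C1 stands across Pd2 from C4, at the end the former H6 from Br5; rearranged forms were left out. This is a single step of the cycle, from a complex treated as formed.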